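The first partner, `O/[CH:2]=[CH:7]\[CH3:4]`, carries a hydroxyl group on the alkene carbon C2; C2 is drawn with a double bond to C7, and C7 bears the methyl carbon C4, one of whose hydrogens is H4. The second partner, `N[C:3]1=[CH:6]C1`, is a three-membered carbon ring with its double bond between C3 and C6; an amino group sits on C3, while C6 bears a hydrogen, and both are joined to the ring's one methylene carbon. The product `N[CH:3]1C[CH:6]1[CH:2](O)[CH:7]=[CH2:4]` keeps that small ring. Reading from one drawing to the other shows what must happen. C6-C2 forms and joins the two molecules. C3-H4 forms, while C4-H4 breaks, so the hydrogen passes from the methyl group to the carbon that bears the amino group. C4-C7 rises to a double bond, C2-C7 drops to a single bond, and C3-C6 drops to a single bond. The hydroxyl group thus ends on a saturated carbon next to a terminal vinyl group. At the saddle point the reacting atoms H4, C4, C7, C2, C6 and C3 form a ring of six atoms.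

How high does this saddle point stand above the two molecules, and how does the number move when the level is changed? The saddle point and the minima on both sides were optimised at B3LYP-D3(BJ)/def2-SVP, and every other level is a single point on those geometries. As to the convention, barriers are counted from the separated molecules; unless something else is named they are given in electronic energy, in the gas phase, at B3LYP-D3(BJ)/def2-SVP. For the geometry's own level the calculation gives a barrier in electronic energy above the separated molecules at B3LYP-D3(BJ)/def2-SVP in the gas phase that comes to 26.0 kcal/mol.

What comes out when the same basis set is kept? The calculation then gives a barrier in electronic energy above the separated molecules at B3LYP/def2-SVP//B3LYP-D3(BJ)/def2-SVP in the gas phase that comes to 33.4 kcal/mol. As a shift, set against B3LYP-D3(BJ)/def2-SVP, B3LYP/def2-SVP//B3LYP-D3(BJ)/def2-SVP raises the barrier, counted from the separated molecules, by 7.4 kcal/mol, both in electronic energy in the gas phase.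

Next come the two levels that use the other basis set. For one of them the calculation gives a barrier in electronic energy above the separated molecules at M06-2X/def2-TZVP//B3LYP-D3(BJ)/def2-SVP in the gas phase that comes to 31.7 kcal/mol. In terms of the shift, set against B3LYP-D3(BJ)/def2-SVP, M06-2X/def2-TZVP//B3LYP-D3(BJ)/def2-SVP raises the barrier, counted from the separated molecules, by 5.7 kcal/mol, both in electronic energy in the gas phase. For the remaining level the calculation gives a barrier in electronic energy above the separated molecules at ωB97M-V/def2-TZVP//B3LYP-D3(BJ)/def2-SVP in the gas phase that comes to 32.1 kcal/mol. Here, set against B3LYP-D3(BJ)/def2-SVP, ωB97M-V/def2-TZVP//B3LYP-D3(BJ)/def2-SVP raises the barrier, counted from the separated molecules, by 6.1 kcal/mol, both in electronic energy in the gas phase.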